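Between the labelled atoms of `CCC(=O)c1cccc(-[n:7]2[n:1][c:5](C)[o:3][c:9]2=O)c1>>CCC(=O)c1cccc([N-:7][N+:1]#[C:5]C)c1.O=[C:9]=[O:3]`, which bonds have to be made and which broken?

As drawn, from left to right, this step is a loss of carbon dioxide from a 1,3,4-oxadiazol-2(3H)-one to a nitrile imine.

Two bonds break, C5-O3 and N7-C9, and both lie in the five-membered ring of the reactant. No bond forms between atoms that were apart. What is made lies in bonds that stay, C9-O3 and C5-N1.

How is the ring put together? Going round it, N7 is joined to N1, N1 to C5, C5 to O3, O3 to C9, and C9 back to N7. The double bond inside the ring lies between N1 and C5.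

What sits on these atoms? N7 carries a benzene ring. C5 carries a methyl group. C9 carries a doubly bonded oxygen outside the ring. N1 and O3 carry no substituent. The benzene ring also bears a propanoyl group, meta to N7: a ketone with an ethyl chain on its carbonyl carbon. The atoms of this group carry no labels, and none of its bonds stands among those that change.

What comes out of the ring? C9 departs with O3 and its outer oxygen as carbon dioxide, `O=[C:9]=[O:3]`, and C9-O3 rises to a double bond. The other product, `C[C:5]#[N+:1][N-:7]c1cccc(C(=O)CC)c1`, has a triple bond between C5 and N1, a positive formal charge on N1, and a negative formal charge on N7, which keeps the benzene ring.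

Barriers from the reactant at its lowest located minimum, in electronic energy, in the gas phase, on geometries optimised at B3LYP-D3(BJ)/def2-SVP. At B3LYP-D3(BJ)/def2-SVP this step's barrier is 53.6 kcal/mol, at ωB97M-V/def2-TZVP 59.1 kcal/mol: a move by +5.5 kcal/mol. Its class, 54 steps computed alike, has a median of +5.6 kcal/mol for that change, with eight of ten from +5.1 kcal/mol to +6.7 kcal/mol: this step lies inside that span. What to allow for on a next step of this class computed alike: 1.1 kcal/mol around the barrier at B3LYP-D3(BJ)/def2-SVP with the class's median added, as in eight of ten or more of these steps. For this step too the sum came within the allowance: 59.2 kcal/mol, 0.1 kcal/mol from its barrier at ωB97M-V/def2-TZVP; taken as it is, the barrier at B3LYP-D3(BJ)/def2-SVP misses that at ωB97M-V/def2-TZVP by 5.5 kcal/mol; this step is one of the 54 steps counted.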